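On seeing `C/[C:6]([NH2:5])=[N:4]/[CH:7]=[O:9]` beside its three fragments, the forecaster thought of a fragmentation in which every bond change happens in one pass. The drawn structures show what has to happen. C7-H7, C7-N4 and C6-N5 break, N5-H7 forms, and what remains is `[C-:7]#[O+:9]`, `C[C:6]#[N:4]` and `[NH3:5]`. The atoms H7, C7, N4, C6 and N5 make up a ring of five, and O9 stands outside it.

How high would the barrier be? The forecaster reasoned that several strong bonds would have to stretch at once and that the passage of hydrogen from carbon to nitrogen across so small a loop would be costly. It reasoned also that the stable fragments and the lone pair on the amino nitrogen should take something off the cost. The barrier was expected to lie above that of an ordinary pericyclic step and below that of a simple three-centre loss of carbon monoxide.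

What would the saddle point look like? The forecaster pictured the bond from formyl carbon to hydrogen as substantially broken, and it pictured the new bond from nitrogen to hydrogen as roughly midway in its formation. The link between formyl carbon and N4 should be considerably stretched. The forecaster judged that all the changes would stand near their midpoint, so it concluded that the transition state would be central.

Now to the optimised geometry, beginning with the hydrogen in flight. At the start the calculation has C7-H7 measuring 1.13 Å at the reactant end of the path. The saddle point shows C7-H7 measuring 1.53 Å at the transition state and N5-H7 measuring 1.18 Å. On the new bond to nitrogen, the forecast of 1.35 Å for N5-H7 is 0.17 Å longer than the calculated value.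

The next question is the link that sets carbon monoxide free. The computed structures have C7-N4 measuring 1.38 Å at the reactant end of the path and then C7-N4 measuring 1.87 Å at the transition state. The forecast of 1.85 Å for C7-N4 is 0.02 Å shorter than the calculated value and counts as a hit.

How far have the bonds come? A word on the quantities used: the charges are IAO charges and the bond orders are of Wiberg's kind, in the IAO basis, at B3LYP-D3(BJ)/def2-SVP. For the hydrogen transfer, C7-H7 has made 61% of its change in bond order at the transition state, and N5-H7 has made 60% of its change in bond order. For the two links between carbon and nitrogen, C7-N4 has made 54% of its change in bond order, and C6-N5 has made 40% of its change in bond order. Over the whole set, on average the four forming and breaking bonds stand at 54% of their change in bond order. As to the place of the saddle point on the path, the blind forecast that the transition state would be central holds: the transition state is central.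

What does the motion across the top consist of? The structure has a single imaginary frequency of 864i cm-1. Within that mode, of the stretching of the four forming and breaking bonds in the imaginary mode, C7-H7 makes up 55%, and of the stretching of the four forming and breaking bonds in the imaginary mode, N5-H7 makes up 38%. As for the course of the whole path, the path runs in two stages through a single transition state, with no minimum between them.

The energy remains. The convention is this: unless something else is named, an energy here is an electronic energy at ωB97M-V/def2-TZVP on geometries from B3LYP-D3(BJ)/def2-SVP in the gas phase, and a barrier is counted from the minimum at the reactant end of the path. The two ends of the path are separated by an 8.9 kcal/mol reaction energy in electronic energy between the minima at the two ends of the path at ωB97M-V/def2-TZVP//B3LYP-D3(BJ)/def2-SVP in the gas phase. For the climb to the saddle point the calculation finds a barrier in electronic energy above the minimum at the reactant end of the path at ωB97M-V/def2-TZVP//B3LYP-D3(BJ)/def2-SVP in the gas phase that comes to 65.3 kcal/mol. Set against that number, the blind forecast of 58.0 kcal/mol for the barrier in electronic energy above the minimum at the reactant end of the path at ωB97M-V/def2-TZVP//B3LYP-D3(BJ)/def2-SVP in the gas phase lies 7.3 kcal/mol under the calculated value.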